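Student: How much does the barrier of this step differ from one level of theory to the next?

Tutor: Start with the drawing, `COC(=O)[C:5]1=[C:1](c2ccc(C#N)cc2)[C@H:6]2O[C@@H:3]1[CH:9]=[CH:4]2>>COC(=O)[c:5]1[c:1](-c2ccc(C#N)cc2)[cH:6]o[cH:3]1.[CH:4]#[CH:9]`. On the left, C5 carries the ester group and C1 carries the cyanophenyl group, and a double bond joins these two carbons. C1 is bonded to C6, and C5 is bonded to C3. C6 and C3 are the two bridgehead carbons, each holding one hydrogen, and the ring oxygen links them. The third bridge is C4 and C9, joined by a double bond, with C4 on C6 and C9 on C3. On the right, the ester group and the cyanophenyl group stand on a five-membered ring that holds the oxygen.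

The step drawn here, read from left to right, is a retro-Diels-Alder loss of an alkyne from a 7-oxanorbornadiene to a furan.

Reading the two sides against each other, C6-C4 and C3-C9 break. C6-C1 and C5-C3 each rise to a double bond, C4-C9 rises to a triple bond, and C1-C5 drops to a single bond. C4 and C9 leave as the alkyne.

The saddle point and the minima on both sides were optimised at B3LYP-D3(BJ)/def2-SVP, and every further level here is a single point on those geometries. So there are two open questions. How high is the saddle point above the reactant? And how far apart do these levels put that number?

What follows is electronic energy at B3LYP-D3(BJ)/def2-SVP in the gas phase wherever nothing else is named, with each barrier counted from the reactant at its lowest located minimum. The step has a barrier of 39.9 kcal/mol in electronic energy above the reactant at its lowest located minimum at B3LYP-D3(BJ)/def2-SVP in the gas phase. For the two sides the calculation finds a reaction energy of 18.7 kcal/mol in electronic energy between the separate, relaxed molecules of the two sides at B3LYP-D3(BJ)/def2-SVP in the gas phase.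

Begin with the level that differs from the geometry's own by the dispersion term alone. There the step has a barrier of 40.3 kcal/mol in electronic energy above the reactant at its lowest located minimum at B3LYP/def2-SVP//B3LYP-D3(BJ)/def2-SVP in the gas phase. Beside it stands a reaction energy of 12.4 kcal/mol in electronic energy between the separate, relaxed molecules of the two sides at B3LYP/def2-SVP//B3LYP-D3(BJ)/def2-SVP in the gas phase. At B3LYP-D3(BJ)/def2-SVP, in electronic energy, the D3(BJ) dispersion term moves the barrier, counted from the reactant at its lowest located minimum, by 0.4 kcal/mol, which counts as about the same.

Next comes a level with another functional and another basis set. Here the step has a barrier of 39.6 kcal/mol in electronic energy above the reactant at its lowest located minimum at M06-2X/6-311+G(d,p)//B3LYP-D3(BJ)/def2-SVP in the gas phase, and beside it stands a reaction energy of 15.8 kcal/mol in electronic energy between the separate, relaxed molecules of the two sides at M06-2X/6-311+G(d,p)//B3LYP-D3(BJ)/def2-SVP in the gas phase. Set against B3LYP-D3(BJ)/def2-SVP, M06-2X/6-311+G(d,p)//B3LYP-D3(BJ)/def2-SVP moves the barrier, counted from the reactant at its lowest located minimum, by 0.4 kcal/mol, which counts as about the same, both in electronic energy in the gas phase.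

Two levels remain, and they share a basis set. The calculation arrives at a barrier of 42.4 kcal/mol in electronic energy above the reactant at its lowest located minimum at ωB97M-V/def2-TZVP//B3LYP-D3(BJ)/def2-SVP in the gas phase, with a reaction energy of 18.1 kcal/mol in electronic energy between the separate, relaxed molecules of the two sides at ωB97M-V/def2-TZVP//B3LYP-D3(BJ)/def2-SVP in the gas phase. Set against B3LYP-D3(BJ)/def2-SVP, ωB97M-V/def2-TZVP//B3LYP-D3(BJ)/def2-SVP raises the barrier, counted from the reactant at its lowest located minimum, by 2.5 kcal/mol, both in electronic energy in the gas phase.

The last level gives a barrier of 43.3 kcal/mol in electronic energy above the reactant at its lowest located minimum at ωB97X-D/def2-TZVP//B3LYP-D3(BJ)/def2-SVP in the gas phase, with a reaction energy of 17.4 kcal/mol in electronic energy between the separate, relaxed molecules of the two sides at ωB97X-D/def2-TZVP//B3LYP-D3(BJ)/def2-SVP in the gas phase. Set against B3LYP-D3(BJ)/def2-SVP, ωB97X-D/def2-TZVP//B3LYP-D3(BJ)/def2-SVP raises the barrier, counted from the reactant at its lowest located minimum, by 3.4 kcal/mol, both in electronic energy in the gas phase.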